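Let us put the two molecules on the board and keep our fingers on the atoms that react. We have the ylide `C[C:5]#[N+:7][CH2-:1]` and the alkyne `C[C:6]#[C:3]c1ccc(F)cc1`. On the ylide, C5 carries a methyl group and is joined to N7, and N7 is joined to the methylene end C1, which carries nothing but hydrogens. The drawing puts the formal negative charge on C1 and the formal positive charge on N7. On the alkyne, C6 carries a methyl group and C3 carries the para-fluorophenyl ring. We keep these labels on both paths, so C3 always means the aryl-bearing carbon and C6 the methyl-bearing one.

Each end of the ylide has to find one carbon of the triple bond, and there are two ways to pair them. On path 1, C5-C6 forms and C1-C3 forms, as drawn in `C[C:5]#[N+:7][CH2-:1].C[C:6]#[C:3]c1ccc(F)cc1>>C[C:5]1=[N:7][CH2:1][C:3](c2ccc(F)cc2)=[C:6]1C`. Path 2 swaps the partners: C5-C3 forms and C1-C6 forms, as drawn in `C[C:5]#[N+:7][CH2-:1].C[C:6]#[C:3]c1ccc(F)cc1>>C[C:5]1=[N:7][CH2:1][C:6](C)=[C:3]1c1ccc(F)cc1`. The two products are `C[C:5]1=[N:7][CH2:1][C:3](c2ccc(F)cc2)=[C:6]1C` and `C[C:5]1=[N:7][CH2:1][C:6](C)=[C:3]1c1ccc(F)cc1`, each with a five-membered ring. Going round from N7, the ring atoms run C1, C3, C6, C5 on path 1 and C1, C6, C3, C5 on path 2. The methyl on C5 and the methyl on C6 therefore stand on neighbouring ring atoms in the first product, while the methyl on C5 and the aryl ring on C3 stand on neighbouring ring atoms in the second.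

Here is what one would expect from these structures alone. The forecaster reasoned that the reactivity of the nitrile ylide would lie in a filled orbital with its largest lobe on C1, but probably mistook the end, since in a simple nitrile ylide that lobe is usually placed on the nitrile carbon, here C5. It reasoned that the aryl ring would gather the empty orbital of the alkyne on C6. The forecaster expected that C1 would bond to C6 and that C5 would close onto C3. The forecaster thought that path 1 would run against this orbital match. The forecaster argued that the two neighbouring methyl groups would also count against path 1. The forecaster judged that the aryl ring on C3 would be weakly felt by the methyl on C5. The forecaster expected that path 2 would have the lower barrier.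

From here on, energies are given in electronic energy at ωB97M-V/def2-TZVP//B3LYP-D3(BJ)/def2-SVP in the gas phase, unless something else is named, and a barrier is counted from the separated molecules. The blind forecast that path 2 would have the lower barrier does not hold: the barrier in electronic energy above the separated molecules at ωB97M-V/def2-TZVP//B3LYP-D3(BJ)/def2-SVP in the gas phase on path 2, 9.8 kcal/mol, and that on path 1, 10.0 kcal/mol, are about the same.

Now we look inside the two saddle points, keeping the paths on separate sides of the board. Where do the new bonds stand, and how far has each come? Charges are IAO charges and bond orders are Wiberg bond orders in the IAO basis, at B3LYP-D3(BJ)/def2-SVP. C5-C6 has covered 21% of the way to its product bond order at the transition state of path 1, and C1-C3 has covered 17% of the way to its product bond order. Put side by side, C5-C6 and C1-C3 are about equally far along at the transition state of path 1. Turning to the other pairing, C5-C3 has covered 16% of the way to its product bond order at the transition state of path 2, and C1-C6 has covered 21% of the way to its product bond order. Along the reaction coordinate, the transition state is early in both paths.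

How far apart do the two barriers stand? The barrier in electronic energy above the separated molecules at ωB97M-V/def2-TZVP//B3LYP-D3(BJ)/def2-SVP in the gas phase of path 1 and that of path 2 lie 0.2 kcal/mol apart, which counts as about the same. Path 2 and path 1 lie too close to name a winner.

Next we ask what the two saddle points look like in their charges, atom by atom. At the ylide carbon with the methyl group, the charge on C5 at the transition state of path 1, 0.05 e, is more negative than that at the transition state of path 2, 0.08 e. At the methylene end, the charge on C1 at the transition state of path 1, -0.23 e, is more positive than that at the transition state of path 2, -0.28 e. The alkyne carbons carry a charge of -0.05 e on C6 at the transition state of path 1 and a charge of -0.10 e on C3. On the other pairing, the same two carbons carry a charge of -0.09 e on C3 at the transition state of path 2 and a charge of -0.06 e on C6.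

At the product end of the step, the reaction energy in electronic energy between the separate, relaxed molecules of the two sides at ωB97M-V/def2-TZVP//B3LYP-D3(BJ)/def2-SVP in the gas phase on path 2, -94.7 kcal/mol, and that on path 1, -94.9 kcal/mol, are about the same. A final pair of barriers belongs on the board: the barrier in electronic energy above the separated molecules at B3LYP-D3(BJ)/def2-SVP in the gas phase on path 2, 6.9 kcal/mol, and that on path 1, 7.0 kcal/mol, are about the same.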